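The ring in which the bonds change at the saddle point has six atoms, and it belongs to this reaction: `CNC(=O)[C@H:8]([CH2:3][CH:1]=[CH2:7])[CH:6]=[CH2:5]>>CNC(=O)/[CH:8]=[CH:6]/[CH2:5][CH2:7][CH:1]=[CH2:3]`. Walk round it from the carbon that carries the methylamide group: C8, then C3, C1, C7, C5, C6, and back to C8. Both the starting material and the product are open chains. C8 is the stereocentre of the starting material, and it bears a hydrogen, the methylamide group, a vinyl arm made of C6 and C5, and an allyl arm made of C3, C1 and C7. Each arm ends in a methylene carbon, C5 on one and C7 on the other, and these two ends are the atoms that meet. C7-C5 forms, and that new bond links the two arms at their far ends. C3-C8 breaks, and that cuts the allyl arm away from the stereocentre. With one single bond made and one lost, the two double bonds have to move over: C7-C1 drops to a single bond and C1-C3 rises to a double bond on one side, while C6-C5 drops to a single bond and C8-C6 rises to a double bond on the other. The product therefore carries a terminal alkene made of C1 and C3, a chain of two methylene carbons, C5 and C7, and a trans double bond right next to the amide carbonyl. In the product C8 carries a double bond and the stereocentre is gone. The methylamide group takes part in none of these bond changes, nothing enters or leaves, and the product is an isomer of the starting material. In the calculation the six-atom ring at the saddle point is a chair. How high is the pass over that chair? Energies are electronic, at B3LYP-D3(BJ)/def2-SVP; the barrier is counted from the minimum at the reactant end of the path; each number in a solvent rests on single points at the gas-phase geometries and is set against the gas phase; 0.5 kcal/mol or less counts as about the same. The calculation finds a barrier of 29.4 kcal/mol in the gas phase for this step. In acetonitrile the conductor-like model lowers the barrier by 0.9 kcal/mol and SMD lowers it by 1.1 kcal/mol. In toluene the conductor-like model lowers the barrier by 0.4 kcal/mol and SMD lowers it by 0.6 kcal/mol: the first counts as about the same as in the gas phase. In the conductor-like model the barrier comes out about the same in acetonitrile and in toluene: 0.5 kcal/mol apart. The charges are IAO charges. The labelled atoms are the six carbons C8, C3, C1, C7, C5 and C6 as drawn, where C7-C5 forms, C3-C8 breaks, C7-C1 and C6-C5 each drop to a single bond, and C1-C3 and C8-C6 each rise to a double bond. Signs aside, the labelled atoms bear about as much charge at the transition state as at the reactant end of the path. Take 100 steps computed alike whose labelled atoms bear about as much charge, signs aside, at the transition state: acetonitrile in the conductor-like model lowers the barrier in 51 of them, leaves it about the same in 33 and raises it in 16; this step is among the 51 with the lower barrier; in SMD acetonitrile lowers this step's barrier.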